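Bonds to make and break in `CC[C:1]1=[C:5](Cl)[C@@H:9]2CC[C@H:2]1[C:6]2=[O:4]>>CC[C:1]1=[CH:2]CC[CH:9]=[C:5]1Cl.[C-:6]#[O+:4]`: C9-C6 and C2-C6 break, and no new bond forms between atoms that were unbonded. As drawn, from left to right, this step is a cheletropic loss of carbon monoxide from a cyclic ketone to a diene.

Left side of the arrow. The ketone `CC[C:1]1=[C:5](Cl)[C@@H:9]2CC[C@H:2]1[C:6]2=[O:4]` is a bridged bicycle with seven ring carbons. Its two bridgeheads are C9 and C2, and three links run between them: the lone carbonyl carbon C6, the alkene pair C5 and C1, and a pair of methylene groups. Going round without C6 gives a six-membered ring: C1, C5, C9, the two methylene carbons, C2. C6 spans that ring as a one-carbon link and closes two five-membered rings, one with each of the other links. It carries O4 as its doubly bonded oxygen and has no other substituent.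

Now what sits at the reacting atoms, as drawn. C1 bears the ethyl group and C5 the chlorine atom. C9 and C2 each bear one hydrogen, and each is joined to one of the methylene carbons. C9 is the neighbour of the chlorine-bearing C5, while C2 is the neighbour of the ethyl-bearing C1, so the two breaking bonds start from bridgeheads with different neighbours. Both bridgeheads are drawn as stereocentres.

Right side of the arrow. C6 and O4 end up as carbon monoxide, `[C-:6]#[O+:4]`, and everything else is the diene `CC[C:1]1=[CH:2]CC[CH:9]=[C:5]1Cl`. Bond by bond in the ring: C9-C5 rises to a double bond. C1-C2 rises to a double bond. C5-C1 drops to a single bond. In the small fragment, C6-O4 goes from the double bond of the ketone to the triple bond drawn for carbon monoxide, with a formal minus on C6 and a formal plus on O4.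

In the diene, C2 and C9 are the end carbons, each still with its one hydrogen, and neither is a stereocentre any more. C1 and C5 are the inner carbons and keep the ethyl group and the chlorine atom. The two methylene groups still link C2 to C9, so the six-membered ring stays intact. One molecule goes in and two come out.

At B3LYP-D3(BJ)/def2-SVP in the gas phase: electronic energies, counted from the minimum at the reactant end of the path; a bond's progress is the share made of its change in Wiberg bond order between the path's two ends. 35.0 kcal/mol up to the saddle point, +8.3 kcal/mol from end to end of the path. The saddle point in numbers: C9-C6 2.09 Å (bond order 0.40) and C2-C6 2.10 Å (bond order 0.40). On the mean the two breaking bonds have come 56% of their way at the saddle point; the 333 steps of its class computed alike show a median of 58%, eight of ten between 56% and 60%: this step lies at the lower edge of that span, within a point of its end. Of these steps the half with a reaction energy of +28.4 kcal/mol or under has its saddle points at a median of 57%, the other half at 58%: within a point of each other: in this class the two halves do not part; this step is of the less uphill half. Three classes, computed alike and ordered by their median reaction energies, each with that median and, behind it, the median of how far the bonds have come at its saddle points: a 1,3-dipolar cycloaddition of an azomethine imine to an alkene, 120 steps: -37.5 kcal/mol, 31%; a Wolff rearrangement, 90 steps: -23.2 kcal/mol, 40%; this step's class, 333 steps: +28.4 kcal/mol, 58%. Within 2 points of the median of this step's class: there lie eight of ten or more of its steps, and so much a next step of the class has to allow for. At the more reliable ωB97M-V/def2-TZVP the median reaction energy for the Wolff rearrangement would be about -33 kcal/mol in place of -23.2 kcal/mol.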